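Which bonds change when the open chain in `COC(=O)[C:6](=[CH2:8])[C:2](C(=O)OC)=[N+:9]=[N-:7]>>COC(=O)[C:6]1=[C:2](C(=O)OC)[N:9]=[N:7][CH2:8]1` closes to a ring, and how high is the barrier of this step?

Begin with the groups on the reacting atoms. C2 carries the diazo group, which runs through N9 to the terminal N7, and it also carries a methyl ester group. Its neighbour C6 carries the second methyl ester group and is joined by a double bond to C8. C8 is the methylene end of the molecule, with two hydrogens and no other substituent, and N7 has no substituent at all. As drawn, N9 bears the formal positive charge and N7 the formal negative one.

Read from the methylene end, the chain runs C8, C6, C2, N9, N7, and its two termini are C8 and N7. Joining these termini closes a ring of five atoms, and one new bond appears in the drawing: C8-N7 forms. The double bond of the chain then changes its place. C8-C6 drops to a single bond, C6-C2 rises to a double bond, and C2-N9 drops to a single bond. The product `COC(=O)[C:6]1=[C:2](C(=O)OC)[N:9]=[N:7][CH2:8]1` has no formal charges. Its C8 is a ring methylene between N7 and C6, and its two ester groups stand on the two carbons of the ring double bond. The nitrogen pair is drawn with a double bond on both sides of the arrow. Both nitrogens stay in the molecule, and the ester groups stay as they are, so the product is an isomer of `C=C(C(=O)OC)C(=[N+]=[N-])C(=O)OC`.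

What remains is the height of the barrier for this ring closure.

Energies are electronic, at B3LYP-D3(BJ)/def2-SVP; the barrier is counted from the minimum at the reactant end of the path; each number in a solvent rests on single points at the gas-phase geometries and is set against the gas phase; 0.5 kcal/mol or less counts as about the same. For this ring closure the calculation gives a barrier of 29.0 kcal/mol in the gas phase. The conductor-like model raises the barrier by 0.2 kcal/mol in acetonitrile and raises it by 0.1 kcal/mol in toluene: both count as about the same as in the gas phase. SMD lowers the barrier by 0.8 kcal/mol in acetonitrile and lowers it by 0.7 kcal/mol in toluene. The two continuum models part most for acetonitrile: SMD gives a barrier 1.0 kcal/mol lower than the conductor-like model. Charges are IAO charges.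

The labelled atoms are the methylene carbon C8, its neighbour C6, the diazo carbon C2 and the two nitrogens N9 and N7, and the bonds that change at them are C8-N7, which forms, C8-C6 and C2-N9, which drop to single bonds, C6-C2, which rises to a double bond, and N9-N7, whose computed bond order changes although it is drawn double on both sides.

Signs aside, the labelled atoms bear 0.23 e less charge at the transition state than at the reactant end of the path. In every 100 steps computed alike whose labelled atoms bear over 0.10 e less charge, signs aside, at the transition state, acetonitrile in the conductor-like model lowers the barrier in 31, raises it in 34 and leaves it about the same in 35: this step belongs to the 35 with about the same barrier; in SMD acetonitrile lowers this step's barrier.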